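`O=[N+]([O-])c1c[cH:2][c:8]([NH:4][C:3]([C@:6]2([CH3:1])CC(c3ccc(F)cc3)=[N:7]N2)=[O:9])cc1C(F)(F)F`

The part that moves is the bond C3-N4, the amide link of `O=[N+]([O-])c1c[cH:2][c:8]([NH:4][C:3]([C@:6]2([CH3:1])CC(c3ccc(F)cc3)=[N:7]N2)=[O:9])cc1C(F)(F)F`. The step is a rotation about the carbon-nitrogen bond of an N-aryl amide. On the carbonyl side, C3 carries the oxygen O9 and the ring carbon C6. C6 is a quaternary centre: it bears the methyl group C1 and belongs to a pyrazoline ring, where it is bonded to the ring's amine nitrogen, and that nitrogen is bonded in turn to the imine nitrogen N7. The imine carbon of the ring carries a phenyl group with fluorine opposite the point of attachment. On the other side, N4 carries the hydrogen H4 and the aryl carbon C8. C8 belongs to a benzene ring with a nitro group opposite it and a trifluoromethyl group beside the nitro group. The source is the neural network potential OrbMol v2.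

The drawing leaves several matters open. Which of C8 and H4 faces O9 in each form, and how do they pass each other? How far does C3-N4 stretch on the way, and does N4 leave the plane of its neighbours? Can H4 reach N7, and does that contact survive the turn? Do the neighbouring bonds stay still?

At the start C8 stands on the side of O9, and at the end H4 does. At the saddle point C8 and H4 straddle the carbonyl plane and lean away from O9. At the start the torsion angle O9-C3-N4-H4 is about 175°, at the saddle point 104°, at the end about 0°. At the saddle point the dihedral angle O9-C3-N4-C8 comes to -117°; it is about 5° at the start and about -170° at the end. C3-N4 moves from 1.37 Å through 1.45 Å at the saddle point to 1.37 Å. The sum of the three bond angles at N4 is 359° at the start, about 345° at the saddle point and 359° at the end. The bond can also turn with the nitrogen pyramid inverted; that saddle point was not computed.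

On the ring side of the amide, the hydrogen contact gives the next reading. The contact H4···N7 moves from 2.2 Å through 2.7 Å at the saddle point to 4.3 Å. Attention then passes to the bonds on either side of the axis. A turn about C6-C3 comes with the motion: at the start the dihedral angle C1-C6-C3-O9 is about 25°, at the saddle point 57°, at the end about 65°. A turn about N4-C8 comes with the motion: at the saddle point the twist about N4-C8 (zero when flat) comes to about 30°; it is about 15° at the start and about 80° at the end.

The energies remain. Gas-phase electronic energy is meant, and barriers count from the starting form. The path from the first form passes through a saddle point 16.2 kcal/mol above the start. Only one starting conformer was followed. The second minimum sits 8.4 kcal/mol above the first, and the profile also holds a barrier of 7.8 kcal/mol for the way back. The potential stands in for ωB97M-V/def2-TZVPD.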